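Start with the drawing: `C[S@+:1]([CH-:2]c1ccco1)[C:8](C)(C)[CH3:7]>>C[S:1][CH2:2]c1ccco1.C[C:8](C)=[CH2:7]`. Sulfur S1 carries a positive charge and three groups: a methyl group, the tert-butyl group through its central carbon C8, and the carbon C2. That carbon C2 carries the negative charge and the furan ring. C7 is one of the methyl carbons of the tert-butyl group, and H7 is one of its hydrogens. The sulfide and the alkene on the right are neutral as drawn.

As drawn, from left to right, this step is an alpha',beta elimination of a free sulfonium ylide over five centres, the ylide carbon taking the beta hydrogen, giving an alkene and a sulfide.

On the right, H7-C2 is a new bond, H7-C7 and C8-S1 are lost, and C7-C8 gains double-bond character.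

The forecaster reasoned that the positive charge on S1 and the negative charge on C2 would cancel in the same motion that makes the alkene, and that this would make the step strongly downhill. The forecaster reasoned that the furan ring would spread the charge on C2 and make that carbon a weaker base, which should raise the barrier and trim the energy released. The forecaster expected the tertiary carbon C8 to let go of S1 readily, and that should help the step along. The forecaster thought that a stabilised but still reactive carbanion would balance against that easy departure.

For the numbers that come next, unless something else is named, barriers are counted from the reactant at its lowest located minimum and given in electronic energy, in the gas phase, at ωB97M-V/def2-TZVP//B3LYP-D3(BJ)/def2-SVP. The calculation arrives at a 23.7 kcal/mol barrier in electronic energy above the reactant at its lowest located minimum at ωB97M-V/def2-TZVP//B3LYP-D3(BJ)/def2-SVP in the gas phase. As to the barrier, the blind forecast of 23.0 kcal/mol for the barrier in electronic energy above the reactant at its lowest located minimum at ωB97M-V/def2-TZVP//B3LYP-D3(BJ)/def2-SVP in the gas phase came out 0.7 kcal/mol too low, which counts as a hit.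

The path has a starting point of its own, and for the same saddle point the calculation reports a 21.9 kcal/mol barrier in electronic energy above the minimum at the reactant end of the path at ωB97M-V/def2-TZVP//B3LYP-D3(BJ)/def2-SVP in the gas phase.

Now keep the geometries and change the method. With the saddle point and the minima on both sides kept as optimised at B3LYP-D3(BJ)/def2-SVP, the barrier in electronic energy above the reactant at its lowest located minimum in the gas phase comes to 14.1 kcal/mol at B3LYP-D3(BJ)/def2-SVP, 16.5 kcal/mol at B3LYP-D3(BJ)/def2-TZVP, 19.7 kcal/mol at ωB97X-D/def2-SVP and 23.7 kcal/mol at ωB97M-V/def2-TZVP. Taking one step at a time, in electronic energy in the gas phase, the change from B3LYP-D3(BJ)/def2-SVP to B3LYP-D3(BJ)/def2-TZVP//B3LYP-D3(BJ)/def2-SVP raises the barrier, counted from the reactant at its lowest located minimum, by 2.4 kcal/mol. Likewise, in electronic energy in the gas phase, the change from B3LYP-D3(BJ)/def2-SVP to ωB97X-D/def2-SVP//B3LYP-D3(BJ)/def2-SVP raises the barrier, counted from the reactant at its lowest located minimum, by 5.6 kcal/mol.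

Continuum solvent comes last, with each model taken in turn. The barrier, counted from the reactant at its lowest located minimum, moves by 0.2 kcal/mol on the way from the gas phase into a conductor-like polarizable continuum model of acetonitrile, at B3LYP-D3(BJ)/def2-SVP, in electronic energy: the two values count as about the same. With the second acetonitrile model, the barrier, counted from the reactant at its lowest located minimum, moves by 0.2 kcal/mol on the way from the gas phase into the SMD (solvation model based on density) continuum model of acetonitrile, at B3LYP-D3(BJ)/def2-SVP, in electronic energy: the two values count as about the same. Toluene is next: the barrier, counted from the reactant at its lowest located minimum, moves by 0.1 kcal/mol on the way from the gas phase into a conductor-like polarizable continuum model of toluene, at B3LYP-D3(BJ)/def2-SVP, in electronic energy: the two values count as about the same. And with the second toluene model, the barrier, counted from the reactant at its lowest located minimum, moves by 0.4 kcal/mol on the way from the gas phase into the SMD (solvation model based on density) continuum model of toluene, at B3LYP-D3(BJ)/def2-SVP, in electronic energy: the two values count as about the same.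

Where does the step lead? The path ends with a -27.8 kcal/mol reaction energy in electronic energy between the minima at the two ends of the path at ωB97M-V/def2-TZVP//B3LYP-D3(BJ)/def2-SVP in the gas phase. It also has a -30.0 kcal/mol reaction energy in electronic energy between the minima at the two ends of the path at B3LYP-D3(BJ)/def2-SVP in the gas phase. The calculation gives a -22.3 kcal/mol reaction energy in electronic energy between the separate, relaxed molecules of the two sides at ωB97M-V/def2-TZVP//B3LYP-D3(BJ)/def2-SVP in the gas phase. The blind forecast of -29.0 kcal/mol for the reaction energy in electronic energy between the separate, relaxed molecules of the two sides at ωB97M-V/def2-TZVP//B3LYP-D3(BJ)/def2-SVP in the gas phase came out 6.7 kcal/mol too low.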